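We start with what the forecaster had in hand: the drawn structures and the bonds that change, with no number from the calculation and no sight of the saddle point. Here is the step on the board: `CC(=O)OC[C:8]#[C:9][C:1]1([O:2][S:6]C)CCC1>>CC(=O)OC[C:8]([S@@:6](C)=[O:2])=[C:9]=[C:1]1CCC1`. As drawn, from left to right, this step is a [2,3]-sigmatropic rearrangement of a propargylic sulfenate to an allenyl sulfoxide.

Let us read the left side. C1 is a carbon of a four-membered ring, and it carries O2, which is bonded to S6, and S6 bears a methyl group. C1 also carries the alkyne, with C9 next to it and C8 at the far end, and C8 bears the acetoxymethyl group. On the right side C8-S6 forms and C1-O2 breaks. C8-C9 drops from a triple to a double bond, C9-C1 rises to a double bond, and O2-S6 gains double-bond character. The five atoms C1, O2, S6, C8 and C9 are the ones to watch.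

The forecaster reasoned that a tertiary C1 would make the breaking bond somewhat weak. It expected the new sulfur-oxygen double bond to supply a strong driving force. It argued that C1 would pay a price on becoming the end of an allene on a four-membered ring. The forecaster concluded that this price should put the barrier above that of an open-chain case. For the saddle point itself, the forecaster pictured both partial bonds near the middle of their changes. It expected C1-O2 to be stretched past its normal length and C8-S6 to be still long. It judged that the pull of a favourable step toward the reactant would be balanced by the price at C1 and the cyclic geometry, so the transition state should be central.

Now we turn to the calculation. The setting, unless another is named: electronic energy, ωB97M-V/def2-TZVP//B3LYP-D3(BJ)/def2-SVP, the gas phase, with a barrier measured from the minimum at the reactant end of the path. How high is the climb over this saddle point? The calculation gives a 20.6 kcal/mol barrier above the minimum at the reactant end of the path, in electronic energy at ωB97M-V/def2-TZVP//B3LYP-D3(BJ)/def2-SVP in the gas phase. The blind forecast of 24.0 kcal/mol for the barrier in electronic energy above the minimum at the reactant end of the path at ωB97M-V/def2-TZVP//B3LYP-D3(BJ)/def2-SVP in the gas phase came out 3.4 kcal/mol too high.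

Next we take the two drawn bonds one at a time, the breaking one to begin with. The reactant starts out with a C1-O2 distance of 1.42 Å at the reactant end of the path. The optimised transition state has a C1-O2 distance of 1.84 Å at the transition state. The forecast of 2.05 Å for C1-O2 came out 0.21 Å too long. On the sulfur side, the same structure shows a C8-S6 distance of 2.13 Å. The forecast of 2.35 Å for C8-S6 came out 0.22 Å too long. The product end of the path then has a C8-S6 distance of 1.88 Å at the product end of the path.

What does the motion across the saddle look like? The saddle point carries a single imaginary frequency of 314i cm-1. C1-O2 makes up 86% of the stretching of the two forming and breaking bonds in the imaginary mode, and C8-S6 makes up 14% of the stretching of the two forming and breaking bonds in the imaginary mode. The path has a single stage.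

Bond orders and charges come next. Charges are IAO charges and bond orders are Wiberg bond orders in the IAO basis, at B3LYP-D3(BJ)/def2-SVP. The forming and breaking bonds carry a C8-S6 bond order of 0.53 at the transition state and a C1-O2 bond order of 0.48. The other three bonds of the ring carry a C9-C1 bond order of 1.36, an O2-S6 bond order of 1.08 and a C8-C9 bond order of 2.16. The charges on the sulfur and its oxygen come in two pairs. We find S6 with a charge of 0.31 e at the reactant end of the path and O2 with a charge of -0.50 e. We then find S6 with a charge of 0.78 e at the transition state and O2 with a charge of -0.68 e.

How far have the bonds come? C8-S6 stands at 69% of its change in bond order, and C1-O2 stands at 50% of its change in bond order. The two forming and breaking bonds have made 60% of their change in bond order on average, with a synchronicity of 0.84 at the transition state. At the transition state, C1-O2 is less advanced than C8-S6. The blind forecast that the transition state would be central holds: this is a central transition state.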